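Notes to self on this step, drawing first: `COC(=O)[N:7]=[N+:5]=[N-:4].CCCC[C:1]#[CH:3]>>CCCC[c:1]1[n:4][n:5][n:7](C(=O)OC)[cH:3]1`. N7 of the azide carries the ester group directly, and N4 is the terminal nitrogen of the chain N7, N5, N4. On the alkyne, C1 carries the butyl chain and C3 carries just a hydrogen. The step drawn here, read from left to right, is a 1,3-dipolar cycloaddition of an azide to an alkyne. N7-C3 and N4-C1 form, so the ester-bearing nitrogen ends up bonded to the carbon with the hydrogen. The product holds a five-membered ring of three nitrogens and two carbons.

The forecaster reasoned that two pi bonds went in exchange for two sigma bonds. It reasoned that the new ring gained stabilization and that the azide started high in energy. The reaction energy should therefore be clearly negative. The forecaster judged that the barrier depended on bending azide and alkyne and on the orbital match. It reasoned that the ester group on N7 lowered the azide's unoccupied orbitals and improved the match with the butyl-bearing alkyne. It concluded that a real barrier should remain.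

Now for the saddle point itself. Here the level is ωB97M-V/def2-TZVP//B3LYP-D3(BJ)/def2-SVP in the gas phase, energies are told in electronic energy and a barrier is measured from the separated molecules, save where something else is named. The calculation gives a 20.8 kcal/mol barrier at ωB97M-V/def2-TZVP//B3LYP-D3(BJ)/def2-SVP in the gas phase, in electronic energy, above the separated molecules. The blind forecast of 23.0 kcal/mol for the barrier in electronic energy above the separated molecules at ωB97M-V/def2-TZVP//B3LYP-D3(BJ)/def2-SVP in the gas phase turned out 2.2 kcal/mol too high.

The same saddle point carries other numbers. Zero-point energy brings a 21.4 kcal/mol barrier at ωB97M-V/def2-TZVP//B3LYP-D3(BJ)/def2-SVP in the gas phase, in electronic energy with zero-point energy, above the separated molecules. The enthalpy of activation is the heat content of the saddle point minus that of the starting molecules, thermal terms included. Enthalpy then gives a 21.2 kcal/mol barrier at ωB97M-V/def2-TZVP//B3LYP-D3(BJ)/def2-SVP in the gas phase, in enthalpy, above the separated molecules. Free energy comes next, with a 32.8 kcal/mol barrier at ωB97M-V/def2-TZVP//B3LYP-D3(BJ)/def2-SVP in the gas phase, in free energy (harmonic, 1 atm), above the separated molecules. Grimme's treatment of the low modes yields a 34.4 kcal/mol barrier at ωB97M-V/def2-TZVP//B3LYP-D3(BJ)/def2-SVP in the gas phase, in free energy (low modes after Grimme, 1 atm), above the separated molecules. Changing the standard state leaves a 30.9 kcal/mol barrier at ωB97M-V/def2-TZVP//B3LYP-D3(BJ)/def2-SVP in the gas phase, in free energy (harmonic, 1 M), above the separated molecules. Switching low modes and standard state at once yields a 32.5 kcal/mol barrier at ωB97M-V/def2-TZVP//B3LYP-D3(BJ)/def2-SVP in the gas phase, in free energy (low modes after Grimme, 1 M), above the separated molecules.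

The other starting point is the complex of the two partners, the minimum at the reactant end of the path. There the calculation has a 26.8 kcal/mol barrier at ωB97M-V/def2-TZVP//B3LYP-D3(BJ)/def2-SVP in the gas phase, in electronic energy, above the complex of the two partners. The free-energy counterpart is a 27.0 kcal/mol barrier at ωB97M-V/def2-TZVP//B3LYP-D3(BJ)/def2-SVP in the gas phase, in free energy (harmonic, 1 M), above the complex of the two partners. How far apart do the two zeros lie? Counted from the complex of the two partners the barrier in electronic energy at B3LYP-D3(BJ)/def2-SVP in the gas phase is 8.5 kcal/mol higher than counted from the separated molecules. One caution: in a basis of this size each partner borrows the other's basis functions once the two are close, which lowers the complex and the transition state by a few kcal/mol against the separated molecules (basis-set superposition).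

Where the step leads is the last question. The path ends at a -59.0 kcal/mol reaction energy at ωB97M-V/def2-TZVP//B3LYP-D3(BJ)/def2-SVP in the gas phase, in electronic energy, between the minima at the two ends of the path. The same ends give a -57.7 kcal/mol reaction energy at B3LYP-D3(BJ)/def2-SVP in the gas phase, in electronic energy, between the minima at the two ends of the path. The separate molecules give a -67.3 kcal/mol reaction energy at ωB97M-V/def2-TZVP//B3LYP-D3(BJ)/def2-SVP in the gas phase, in electronic energy, between the separate, relaxed molecules of the two sides. The blind forecast of -60.0 kcal/mol for the reaction energy in electronic energy between the separate, relaxed molecules of the two sides at ωB97M-V/def2-TZVP//B3LYP-D3(BJ)/def2-SVP in the gas phase turned out 7.3 kcal/mol too high.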